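The bonds to reckon with in `c1ccc(C[C:3](Cc2ccccn2)=[O+:8][O-:1])nc1>>c1ccc(C[C:3]2(Cc3ccccn3)[O:1][O:8]2)nc1` are C3-O1 and C3-O8. As drawn, from left to right, this step is a closure of a carbonyl oxide to a dioxirane.

The reactant `[O-:1][O+:8]=[C:3](Cc1ccccn1)Cc1ccccn1` has no net charge, yet its drawing carries two formal charges on neighbouring atoms: C3 is double-bonded to O8, O8 bears a formal positive charge, and O1, singly bonded to O8, bears a formal negative charge. O1 is a terminal atom, with O8 as its one partner. Besides O8, C3 has two neighbours, and the two groups they begin are identical: each is a methylene group attached to a pyridine ring, at the ring carbon next to the ring nitrogen. The reactant is one molecule, and the step takes in no second reagent.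

The product `c1ccc(C[C:3]2(Cc3ccccn3)[O:1][O:8]2)nc1` is an isomer of the reactant and carries no formal charges. It holds a three-membered ring of one carbon and two oxygens. C3-O1 is the new bond, and it closes this ring. C3-O8 drops to a single bond. No atom leaves its partner, and no bond between two atoms is lost outright. C3, with three neighbours on the reactant side, has four on the product side: O1, O8 and the two methylene carbons. O1 and O8, different in the reactant, have matching surroundings in the product, each bonded to C3 and to the other oxygen.

Electronic energies in the gas phase are used throughout; both levels are run on one set of geometries, from B3LYP-D3(BJ)/def2-SVP; a reaction energy is the difference between the reactant and the product, each at its lowest located minimum. For this step the calculation gives a reaction energy of -23.4 kcal/mol at M06-2X/def2-TZVP and of -22.0 kcal/mol at ωB97M-V/def2-TZVP: a shift of +1.4 kcal/mol. Over 32 counted steps of this class, the same change of level shifts the reaction energy by +1.3 kcal/mol in the median, by +1.0 kcal/mol to +1.4 kcal/mol in eight of ten; this step, one of those counted, lies at the upper end of that span. As to a further step of the class, its reaction energy at M06-2X/def2-TZVP plus 1.3 kcal/mol stands for the one at ωB97M-V/def2-TZVP, usually to within 0.3 kcal/mol, that span's farthest reach from its median; the margin is on the shift between the two levels alone, not on how accurate either level is. Worked on this step, -23.4 kcal/mol plus 1.3 kcal/mol makes -22.1 kcal/mol, against -22.0 kcal/mol at ωB97M-V/def2-TZVP, a gap of 0.1 kcal/mol, inside the margin; if the 1.3 kcal/mol is left out, the gap comes to 1.4 kcal/mol.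

How often such an estimate holds was counted on some computed cases of the class; for further cases it may hold less often.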